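`C/[C:6]([CH3:9])=[CH:7]/[CH:8]=[N:4]/C(F)F`

Two methyl groups sit on C6 in `C/[C:6]([CH3:9])=[CH:7]/[CH:8]=[N:4]/C(F)F`: C9, whose three hydrogens include H9, and a second methyl with no label. Next along the chain, C6 is double-bonded to C7, C7 is singly bonded to C8, and C8 is double-bonded to N4, so this is an imine with a carbon-carbon double bond attached at its imine carbon. C7 and C8 carry one hydrogen each, and N4 carries a difluoromethyl group. Note for later: the moving hydrogen starts on C9 and ends on N4, the two ends of the five-atom chain C9, C6, C7, C8, N4. H9 travels along that chain: the H9-C9 bond breaks and the H9-N4 bond forms. Meanwhile, C9-C6 rises to a double bond, C6-C7 drops to a single bond, C7-C8 rises to a double bond and C8-N4 drops to a single bond. The result is `C[C:6](=[CH2:9])/[CH:7]=[CH:8]\[NH:4]C(F)F`, with a methylene end at C9 and an N-H at N4. Of this reaction's class 38 reactions are computed by us and summarised on a card (the numbers of one class's reactions, counted together); each is, as drawn, a [1,5] sigmatropic shift of hydrogen from a methyl group, cis to the imine carbon and facing the lone pair of nitrogen, to the nitrogen of a 1-azadiene, giving a dienamine; all of them start from an aldimine of 3-methylbut-2-enal with a carbon group on nitrogen or an N-methyl aldimine of a 2-substituted 3-methylbut-2-enal. The setting: electronic energy, ωB97M-V/def2-TZVP//B3LYP-D3(BJ)/def2-SVP, the gas phase; a barrier is measured from the minimum at the reactant end of the path. Eight of ten barriers of the card lie between 28.1 kcal/mol and 29.5 kcal/mol; the median is 28.9 kcal/mol. Estimating each member by the median of all the others gives a mean absolute error of 0.5 kcal/mol, and 100% of the members come out within two kcal/mol. Made without this reaction, the estimate is 28.9 kcal/mol. Calculated, this reaction's barrier is 29.5 kcal/mol. Of the card's barriers eight in ten fill a range, and this one lies at its upper edge, within 0.1 kcal/mol of that end. Estimate and calculation lie 0.6 kcal/mol apart, the estimate too low; on the mean the card errs by 0.5 kcal/mol, so this miss is about as large. At the saddle point, H9-N4: between 1.31 Å and 1.33 Å in eight of ten of the card's reactions, 1.32 Å by the card's estimate, 1.33 Å in the calculation; H9-C9: between 1.39 Å and 1.41 Å in eight of ten of the card's reactions, 1.40 Å by the card's estimate, 1.40 Å in the calculation.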